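The bonds to make and break can be read off the labels of `C/[N:7]=[C:1](\C(F)(F)F)[O:2][c:4]1ccccc1>>C[N:7]([C:1](C(F)(F)F)=[O:2])[c:4]1ccccc1`: C4-N7 forms and C4-O2 breaks. The step drawn here, read from left to right, is a Chapman rearrangement. The starting molecule is an aryl imidate, and one molecule goes in and one comes out, with the same atoms on both sides. Its central carbon, C1, carries three things: the trifluoromethyl group, a single bond to O2, and a double bond to N7. O2 links C1 to C4, which is a carbon of a phenyl ring. The other five ring carbons each carry a hydrogen, so the ring has no substituent apart from O2. N7 carries a methyl group beside its double bond to C1, and it bears no hydrogen. Across the double bond between C1 and N7, the methyl group is drawn on the same side as the trifluoromethyl group and opposite O2. The reacting atoms are therefore C1, O2, C4 and N7. C4 is the one atom that changes partner, from O2 to N7. C1-N7 drops to a single bond, and O2-C1 rises to a double bond. The methyl group stays on N7, the trifluoromethyl group stays on C1, and the phenyl ring keeps its five hydrogens. The product is the tertiary amide `C[N:7]([C:1](=[O:2])C(F)(F)F)[c:4]1ccccc1`: N7 now bears the phenyl ring as its new substituent, and O2 is now the carbonyl oxygen on C1. On geometries from B3LYP-D3(BJ)/def2-SVP throughout: electronic energies in the gas phase, with barriers from the reactant at its lowest located minimum. The barrier of this step: 43.7 kcal/mol at B3LYP-D3(BJ)/def2-SVP; 43.6 kcal/mol at ωB97M-V/def2-TZVP; the move, -0.1 kcal/mol. Over 102 steps of the class, computed alike, that change has a median of +0.3 kcal/mol; its middle eight tenths run from -0.8 kcal/mol to +1.2 kcal/mol: this step lies inside that span. The class's median move, +0.3 kcal/mol, is small: what counts on a next step of this class computed alike is the allowance: the barrier at B3LYP-D3(BJ)/def2-SVP with the median added came within 1.1 kcal/mol of the barrier at ωB97M-V/def2-TZVP in eight of ten or more of these steps. For this step the sum is 44.0 kcal/mol and the barrier at ωB97M-V/def2-TZVP 43.6 kcal/mol: 0.4 kcal/mol apart, within the allowance.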